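What sits on the reacting atoms? The step as drawn is `[H]/[N:10]=[C:4](\C)[CH:3]=[CH2:11].O=[CH:6][NH2:5]>>C[C:4]1([NH2:10])[CH2:11][CH2:3]1.O=[C:6]=[NH:5]`. On the left, the imine carbon C4 carries a methyl group and is joined to C3, the inner carbon of a vinyl group whose terminal methylene is C11. The imine nitrogen N10 bears one hydrogen. In the partner, formamide, the carbonyl carbon C6 carries H6 and the oxygen and is bonded to N5, and N5 carries H5 and one further hydrogen.

Which bonds must change to get from one side to the other? Three bonds form: C3-H6, N10-H5 and C4-C11. Two break: C6-H6 and N5-H5. C4-N10 drops to a single bond, C3-C11 drops to a single bond, and N5-C6 rises to a double bond. C4, C3 and C11 thus end up in a three-membered ring, with the methyl group and the amino group on C4, while C6 and N5 end up in isocyanic acid, `N=C=O`. At the transition state the reacting atoms form a ring of eight atoms.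

What would one expect from these structures alone? One would expect a proton and a hydride to move in the same event, coupled to the ring closure. The forecaster reasoned that the transfer of H5 from N5 to N10 would be the cheap part, since it judged N5-H5 polar and N10 a good acceptor. That transfer should run ahead and should give C4 iminium-like character, making it the electrophile that C11 would attack. The loss of H6 from C6 should be much harder, since the forecaster judged the formyl carbon an unwilling hydride donor. The forecaster thought that C3 would accept this hydride only once the C3-C11 double bond was pushed into the new C4-C11 bond. The forecaster concluded that the hydride shift and C4-C11 would be the late, expensive part, and that the proton transfer would precede them. The forecaster reasoned that this expensive part would set the height of the barrier. The forecaster argued that the three-membered ring and the tight, distorted geometry of the hydride transfer would make the transition state late. The forecaster concluded that the path would run in two stages, a proton stage and then a stage of hydride shift plus closure.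

What terms do the numbers of the path come in? What follows is electronic energy at B3LYP-D3(BJ)/def2-SVP in the gas phase wherever nothing else is named, with each barrier counted from the complex of the two partners. By bond order is meant the Wiberg bond order in the IAO basis, by charge the IAO charge.

What is there to see on the way up? The lengths to watch are those around H6 and H5 and the distance C4-C11. In the calculation, 25% into the stretch of the path in which the bonds change, the electronic energy at B3LYP-D3(BJ)/def2-SVP in the gas phase stands at 57.6 kcal/mol above the complex of the two partners; C3-H6 is 1.59 Å long (bond order 0.20), N10-H5 is 1.16 Å long (0.59), C4-C11 is 2.25 Å long (0.10), C6-H6 is 1.17 Å long (0.70), N5-H5 is 1.57 Å long (0.31).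

Where along the stretch does the highest point lie? The transition state lies at 40% of the stretch of the path in which the bonds change. The blind forecast that the transition state would be late holds: judged by how far the bond changes have come, the transition state is late.

How high is that point? There the calculation gives a 64.3 kcal/mol barrier in electronic energy above the complex of the two partners at B3LYP-D3(BJ)/def2-SVP in the gas phase. Beside it stands a 73.6 kcal/mol barrier in electronic energy above the complex of the two partners at ωB97M-V/def2-TZVP//B3LYP-D3(BJ)/def2-SVP in the gas phase. On the height of the barrier, the blind forecast of 50.0 kcal/mol for the barrier in electronic energy above the complex of the two partners at B3LYP-D3(BJ)/def2-SVP in the gas phase came out 14.3 kcal/mol too low.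

Do the bonds change together or one after the other? The pair around H5 comes up for this question. N5-H5 is half changed at 19% of the stretch of the path in which the bonds change, and N10-H5 is half changed at 20% of that stretch. Along the path N5-H5 and N10-H5 change together. The pair around H6 is the next to look at. C6-H6 is half changed at 37% of the stretch of the path in which the bonds change, and C3-H6 is half changed at 38% of that stretch. For the ring closure, C4-C11 is half changed at 56% of that stretch. Along the path C3-H6 changes before C4-C11. Concerning the sequence, the blind forecast that N5-H5 would change before C4-C11 along the path holds: along the path N5-H5 changes before C4-C11. The forecast that the path would run in two stages does not hold: the path has a single stage.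

What is there to see on the far side of the saddle point? Here the eye goes to C4-C11, the new ring bond, and to C6-H6 and N5-H5, the two bonds that are lost. Along the computed path, 97% into the stretch of the path in which the bonds change, the electronic energy at B3LYP-D3(BJ)/def2-SVP in the gas phase stands at 32.9 kcal/mol above the complex of the two partners; C3-H6 is 1.08 Å long (bond order 0.93), N10-H5 is 1.01 Å long (0.87), C4-C11 is 1.79 Å long (0.82), C6-H6 is 1.99 Å long (0.02), N5-H5 is 1.92 Å long (0.05).

The point at 97% of that stretch is not the path's end: its energy stands 21.9 kcal/mol above the minimum at the product end of the path. The step has a reaction energy in electronic energy between the minima at the two ends of the path at B3LYP-D3(BJ)/def2-SVP in the gas phase that comes to 11.0 kcal/mol.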